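`c1ccc([C:5]([CH:2]=[C:8]=[O:6])=[O:3])cc1.[CH2:10]=[O:4]>>c1ccc([C:5]2=[CH:2][C:8](=[O:6])[O:4][CH2:10][O:3]2)cc1`

`c1ccc([C:5]([CH:2]=[C:8]=[O:6])=[O:3])cc1.COC(=O)[CH:10]=[O:4]>>COC(=O)[C@H:10]1[O:3][C:5](c2ccccc2)=[CH:2][C:8](=[O:6])[O:4]1`

As drawn, from left to right, either reaction is a [4+2] cycloaddition of an alpha-oxoketene with a carbonyl compound to a 1,3-dioxin-4-one.

One thing separates the two drawings: the carbonyl carbon C10 of the aldehyde carries a second hydrogen in the hydrogen member and a methoxycarbonyl group in the methoxycarbonyl member. The ketene partner is the same in both. Its C5 bears the phenyl ring and the ketone oxygen O3 and is joined to C2, which carries one hydrogen and is double-bonded to the ketene carbon C8, the carbon that holds O6. The aldehyde partner is formaldehyde in the hydrogen member and methyl glyoxylate in the methoxycarbonyl member, and each brings the carbonyl bond C10-O4.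

Two bonds form in both reactions: O3-C10 joins the ketone oxygen to the aldehyde carbon, and C8-O4 joins the ketene carbon to the aldehyde oxygen. No bond breaks outright. C10-O4, O3-C5 and C2-C8 each drop to a single bond, and C5-C2 rises to a double bond. The changed group therefore sits directly on a reacting atom, C10, which gains a bond to O3.

Each product is a six-membered ring. It runs C5, C2, C8, O4, C10, O3, with O6 as a carbonyl oxygen on C8 and the phenyl ring on C5. In the hydrogen member's product C10 is a methylene between two oxygens; in the methoxycarbonyl member's product it is a stereocentre bearing the ester group and one hydrogen.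

The numbers compared are electronic energies in the gas phase; both members' barriers are counted from the separated molecules; two barriers that lie 1.0 kcal/mol or less apart count as too close to call; each structure is the one optimised at B3LYP-D3(BJ)/def2-SVP, whatever the level of its energy. The hydrogen member comes to a barrier of 4.0 kcal/mol at M06-2X/def2-TZVP, the methoxycarbonyl member to one of 6.3 kcal/mol; the gap is 2.3 kcal/mol, and the lower barrier is the hydrogen member's. The barriers at ωB97M-V/def2-TZVP are 3.0 kcal/mol for the hydrogen member and 4.5 kcal/mol for the methoxycarbonyl member; the gap is 1.5 kcal/mol, and the lower barrier is the hydrogen member's. With the change of level the hydrogen member's barrier moves by -1.0 kcal/mol and the methoxycarbonyl member's by -1.8 kcal/mol; the gap, the methoxycarbonyl member's barrier less the hydrogen member's, goes from +2.3 kcal/mol to +1.5 kcal/mol: a move of 0.8 kcal/mol. For the 628 pairs counted in this class, which 377 reactions make up, by size, the median move is 1.3 kcal/mol for a barrier and 0.3 kcal/mol for a gap, and eight gaps of ten move by 0.6 kcal/mol or less; the order that is called at M06-2X/def2-TZVP, in 302 pairs, stands at ωB97M-V/def2-TZVP in 245, is turned round in none and is too close to call in 57; this pair is one of those counted. Should a further pair of this class come up, take the gap at M06-2X/def2-TZVP as the estimate of the gap at ωB97M-V/def2-TZVP, usually to within 0.6 kcal/mol; the barriers themselves move at least twice as far: 1.3 kcal/mol in the median against 0.3 kcal/mol; none of these numbers says how accurate either level is. This pair's own move of the gap, 0.8 kcal/mol, lies beyond the 0.6 kcal/mol of eight in ten; the order of the two holds, with the hydrogen member the lower at M06-2X/def2-TZVP as at ωB97M-V/def2-TZVP.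

How often such an estimate holds was counted on some computed cases of the class; for further cases it may hold less often.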